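Notes to self, read from the drawing. Groups first, as drawn in `Fc1ccc([N:7]=[N+:2]=[N-:3])cc1.CCO[C:9]#[CH:8]>>CCO[c:9]1[n:7](-c2ccc(F)cc2)[n:2][n:3][cH:8]1`: N7 carries the para-fluorophenyl ring, N3 is the bare end of the azide and N2 sits between them. On the alkyne, C9 carries the ethoxy oxygen and C8 carries the terminal hydrogen. Bonds to make: N7-C9 and N3-C8, closing a ring of five atoms in which the ethoxy-bearing C9 stands next to the aryl-bearing N7.

As drawn, from left to right, this step is a 1,3-dipolar cycloaddition of an azide to an alkyne.

The forecaster reasoned that the ether oxygen on C9 would push electron density onto C8. It reasoned that C8 should then seek N3 as the electrophilic end of the azide, and that N7 should pair with C9. The forecaster expected this match to help the barrier against an unactivated alkyne. The forecaster judged that the fluorophenyl group would do little beyond slight tuning. It reasoned that the azide would have to bend and the alkyne would have to distort, so the step should stay an intrinsically slow thermal process. The forecaster reasoned that the energy-rich azide and the weak pi bond of the alkyne should give way to new sigma bonds and a stabilised ring. It expected a strongly downhill step.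

Convention for these notes: energies are given in electronic energy at ωB97M-V/def2-TZVP//B3LYP-D3(BJ)/def2-SVP in the gas phase and a barrier is counted from the separated molecules, unless something else is named. For the climb itself, the calculation arrives at a barrier of 18.5 kcal/mol above the separated molecules, in electronic energy at ωB97M-V/def2-TZVP//B3LYP-D3(BJ)/def2-SVP in the gas phase. On the height of the saddle point: the blind forecast of 22.0 kcal/mol for the barrier in electronic energy above the separated molecules at ωB97M-V/def2-TZVP//B3LYP-D3(BJ)/def2-SVP in the gas phase turned out 3.5 kcal/mol too high.

Now the starting point of the count. The partners also have a complex as a second zero, and from there the calculation gives a barrier of 23.9 kcal/mol above the complex of the two partners, in electronic energy at ωB97M-V/def2-TZVP//B3LYP-D3(BJ)/def2-SVP in the gas phase. Same question for the energies of the geometry step. Counted from the complex of the two partners the barrier in electronic energy at B3LYP-D3(BJ)/def2-SVP in the gas phase is 6.8 kcal/mol higher than counted from the separated molecules. The depth of the complex is no sharp number here: in a double-zeta basis close partners borrow each other's basis functions, and that lowers both the complex and the transition state by a few kcal/mol against the separated molecules.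

Next comes the method, with the structures kept. Keeping the structures of the saddle point and of the minima on both sides as B3LYP-D3(BJ)/def2-SVP gave them, the barrier in electronic energy above the separated molecules in the gas phase is 12.6 kcal/mol at B3LYP-D3(BJ)/def2-SVP, 16.6 kcal/mol at B3LYP-D3(BJ)/def2-TZVP, 18.8 kcal/mol at M06-2X/6-311+G(d,p), 18.6 kcal/mol at ωB97X-D/6-311+G(d,p) and 18.5 kcal/mol at ωB97M-V/def2-TZVP. Taking the shifts one at a time, set against B3LYP-D3(BJ)/def2-SVP, B3LYP-D3(BJ)/def2-TZVP//B3LYP-D3(BJ)/def2-SVP raises the barrier, counted from the separated molecules, by 4.0 kcal/mol; both barriers are in electronic energy in the gas phase. Next on the list, set against B3LYP-D3(BJ)/def2-SVP, M06-2X/6-311+G(d,p)//B3LYP-D3(BJ)/def2-SVP raises the barrier, counted from the separated molecules, by 6.2 kcal/mol; both barriers are in electronic energy in the gas phase. The third comparison runs the same way: set against B3LYP-D3(BJ)/def2-SVP, ωB97X-D/6-311+G(d,p)//B3LYP-D3(BJ)/def2-SVP raises the barrier, counted from the separated molecules, by 6.0 kcal/mol; both barriers are in electronic energy in the gas phase.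

Continuum solvent goes last. For the first medium, the barrier, counted from the separated molecules, rises by 1.3 kcal/mol on the way from the gas phase into a conductor-like polarizable continuum model of toluene, at B3LYP-D3(BJ)/def2-SVP, in electronic energy. With the other model of that medium, the barrier, counted from the separated molecules, moves by 0.1 kcal/mol on the way from the gas phase into the SMD (solvation model based on density) continuum model of toluene, at B3LYP-D3(BJ)/def2-SVP, in electronic energy: the two values count as about the same. Switching the medium, the barrier, counted from the separated molecules, rises by 2.2 kcal/mol on the way from the gas phase into a conductor-like polarizable continuum model of acetonitrile, at B3LYP-D3(BJ)/def2-SVP, in electronic energy. And with the remaining model, the barrier, counted from the separated molecules, moves by 0.9 kcal/mol on the way from the gas phase into the SMD (solvation model based on density) continuum model of acetonitrile, at B3LYP-D3(BJ)/def2-SVP, in electronic energy: the two values count as about the same.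

Now where the step leads. The step ends at a -78.1 kcal/mol reaction energy between the separate, relaxed molecules of the two sides, in electronic energy at ωB97M-V/def2-TZVP//B3LYP-D3(BJ)/def2-SVP in the gas phase. The blind forecast of -60.0 kcal/mol for the reaction energy in electronic energy between the separate, relaxed molecules of the two sides at ωB97M-V/def2-TZVP//B3LYP-D3(BJ)/def2-SVP in the gas phase turned out 18.1 kcal/mol too high. The path shows a -71.9 kcal/mol reaction energy between the minima at the two ends of the path, in electronic energy at ωB97M-V/def2-TZVP//B3LYP-D3(BJ)/def2-SVP in the gas phase. The geometry step shows a -69.7 kcal/mol reaction energy between the minima at the two ends of the path, in electronic energy at B3LYP-D3(BJ)/def2-SVP in the gas phase.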